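Which bonds have to be made and which broken, by atom label, is read from the drawn reaction: `CC(C)/[C:5](C)=[N:1]/[CH2:8][O:2]C>>CC(C)[C:5](C)([N:1]=[CH2:8])[O:2]C`. This step is classed by the bonds that change in it: a carbon-oxygen bond forms, a carbon-oxygen bond breaks, a carbon-nitrogen single bond becomes a double bond and a carbon-nitrogen double bond becomes a single bond; the other members are steps that start from one molecule, taken from a public data set and computed anew, that share this pattern. Of a structure only the changing bonds, and which of them have an atom in common, decide on membership; 9 non-hydrogen atoms is the largest member's size. The reactant is a neutral imine. Its doubly bonded carbon, C5, carries a methyl group and an isopropyl group, and its nitrogen, N1, has a single bond to C8. C8 is a methylene carbon with two hydrogens, and it also carries O2, the oxygen of a methoxy group, which places nitrogen and oxygen on one carbon. In this molecule C5 and O2 are linked only through N1 and C8. O2 has to exchange one carbon partner for the other: C8-O2 breaks and C5-O2 forms, and the methyl group on O2 stays attached to that oxygen throughout. In the same step C5-N1 drops to a single bond and C8-N1 rises to a double bond. At the saddle point the reacting atoms C5, N1, C8 and O2 form a ring of four atoms. The product is an isomer of the reactant with a terminal methylene imine: C8 now bears N1 and its two hydrogens alone, and C5 now bears four single bonds, to O2, N1, the methyl group and the isopropyl group. In this class one molecule passes through the saddle point; its barriers here are measured from the minimum at the reactant end of the path, at B3LYP-D3(BJ)/def2-SVP, gas phase, on that level's own geometries and harmonic frequencies. The energy that vibrations keep at absolute zero, the zero-point energy, differs between starting point and saddle point: that difference is added to the electronic barrier. This step's barrier is 60.4 kcal/mol in electronic energy and 57.9 kcal/mol with zero-point energy: a correction of -2.5 kcal/mol. 66 of this class's steps give a median correction of -2.2 kcal/mol; their middle four fifths span -2.8 kcal/mol to -1.3 kcal/mol; the step told here lies inside that range. Taking 2.2 kcal/mol off the electronic barrier of each of these steps gave the one with zero-point energy to within 0.9 kcal/mol in at least four cases in five: the margin to keep. Tried on this step: 60.4 kcal/mol with 2.2 kcal/mol taken off comes to 58.2 kcal/mol; the calculation gives 57.9 kcal/mol: 0.3 kcal/mol off, inside the margin.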